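Same two starting materials, two ways to join them. One partner is `COCc1ccc([C:2]#[N+:3][S-:8])cc1`, an aryl ring carrying the chain C2-N3-S8, with C2 and S8 as its two terminal atoms. The second partner is `Br[C:4]#[CH:5]`, a two-carbon alkyne in which C4 holds the bromine and C5 holds the hydrogen. C2 and S8 each have to find a carbon of the alkyne, and the alkyne offers two choices.

On the substituted carbon at sulfur path, S8-C4 forms and C2-C5 forms, as in `COCc1ccc([C:2]#[N+:3][S-:8])cc1.Br[C:4]#[CH:5]>>COCc1ccc(-[c:2]2[n:3][s:8][c:4](Br)[cH:5]2)cc1`. The bromine ends up on the ring carbon next to sulfur in `COCc1ccc(-[c:2]2[cH:5][c:4](Br)[s:8][n:3]2)cc1`. On the substituted carbon at carbon path, S8-C5 forms and C2-C4 forms, as in `COCc1ccc([C:2]#[N+:3][S-:8])cc1.Br[C:4]#[CH:5]>>COCc1ccc(-[c:2]2[n:3][s:8][cH:5][c:4]2Br)cc1`. There the bromine ends up on the ring carbon next to C2 in `COCc1ccc(-c2nscc2Br)cc1`, and the carbon with the hydrogen stands beside sulfur. Each product has a five-membered ring of three carbons, one nitrogen and one sulfur. Two bonds form on each path and no bond breaks: every atom of both partners ends up in the product. The bromine stays on the ring in both products, and its position is what tells them apart.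

A chemist choosing between these two bromides has plain questions. How high is the barrier on each path? Does one path stand clear of the other? How much energy comes out once the ring has closed?

Before the structures, one note on the numbers used for them: bond orders are Wiberg bond orders in the IAO basis and charges are IAO charges, at B3LYP-D3(BJ)/def2-SVP.

Take the atoms that have to meet. How far apart are they at the transition state when sulfur goes to the carbon with the bromine? The optimised structure has C2-C5 at 2.33 Å and S8-C4 at 2.75 Å at the transition state of the substituted carbon at sulfur path. Turn the alkyne round and the pairs of atoms change. That route shows C2-C4 at 2.38 Å and S8-C5 at 2.66 Å at the transition state of the substituted carbon at carbon path.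

Now the energy. What follows is electronic energy at ωB97M-V/def2-TZVP on geometries from B3LYP-D3(BJ)/def2-SVP in the gas phase wherever nothing else is named, with each barrier counted from the separated molecules. Setting the two routes side by side, the barrier in electronic energy above the separated molecules at ωB97M-V/def2-TZVP//B3LYP-D3(BJ)/def2-SVP in the gas phase on the substituted carbon at sulfur path, 12.0 kcal/mol, and that on the substituted carbon at carbon path, 11.0 kcal/mol, are about the same. Looked at as a gap, the barrier in electronic energy above the separated molecules at ωB97M-V/def2-TZVP//B3LYP-D3(BJ)/def2-SVP in the gas phase of the substituted carbon at carbon path and that of the substituted carbon at sulfur path lie 1.0 kcal/mol apart, which counts as about the same. For anyone wanting a call between the two bromides, the substituted carbon at carbon path and the substituted carbon at sulfur path lie too close to name a winner.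

What can be said of the two transition states themselves? Each has two new bonds in play, one at C2 and one at S8. Which of them has come further on each route? S8-C4 and C2-C5 are about equally far along at the transition state of the substituted carbon at sulfur path. In the same way, at the transition state of the substituted carbon at carbon path, S8-C5 and C2-C4 are about equally far along. And where along the way does each transition state stand? The transition state is early in both paths.

C2 and S8 take part on both routes, so their charges are the obvious place to compare the two. The two paths are about the same in the charge on C2 and the charge on S8, all at the transition state. What differs is which alkyne carbon meets C2 and which meets S8, and the charges to read are those on C4 and C5. The alkyne carbons in one transition state carry -0.26 e on C5 at the transition state of the substituted carbon at sulfur path, beside -0.17 e on C4. In the rival transition state they carry -0.22 e on C4 at the transition state of the substituted carbon at carbon path, beside -0.20 e on C5.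

Once the ring has closed, how much energy has come out on each route? The reaction energy in electronic energy between the separate, relaxed molecules of the two sides at ωB97M-V/def2-TZVP//B3LYP-D3(BJ)/def2-SVP in the gas phase on the substituted carbon at sulfur path, -90.2 kcal/mol, and that on the substituted carbon at carbon path, -89.8 kcal/mol, are about the same. One more look goes to the barriers at the level used for the geometries themselves. The barrier in electronic energy above the separated molecules at B3LYP-D3(BJ)/def2-SVP in the gas phase on the substituted carbon at sulfur path, 8.1 kcal/mol, and that on the substituted carbon at carbon path, 7.6 kcal/mol, are about the same.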